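`F[C:9][F:3].CC[C:1]#[C:2]c1ccco1`

The alkyne carries an ethyl group on C1 and a furan ring on C2, bonded there through the ring carbon next to the oxygen, while the carbene carbon C9 bears two fluorine atoms and nothing else. Drawn in full, the step is `F[C:9][F:3].CC[C:1]#[C:2]c1ccco1>>CC[C:1]1=[C:2](c2ccco2)[C:9]1(F)[F:3]`. Two bonds form, C9-C1 and C9-C2. C1-C2 is drawn triple on the left and double on the right. The product as drawn holds a three-membered ring with one double bond in it. The step drawn here, read from left to right, is an addition of a singlet carbene to an alkyne (a cyclopropene forms).

From these structures the forecaster reasoned that the two new bonds would form in a single stage. The forecaster argued that a singlet carbene would have no reason to stop at an open intermediate, with ring closure downhill and the second bond able to follow the first continuously. The forecaster thought the furyl ring on C2 would make the alkyne electron-rich and open to electrophilic attack. Bonding to C1 first would leave partial positive charge on C2, where the furyl ring could stabilise it. Bonding to C2 first would put that charge on the carbon with the ethyl group, with less help. C9-C1 should therefore form ahead of C9-C2. The forecaster reasoned that a strongly exothermic conversion of a carbene and a triple bond into two sigma bonds should give an early transition state. The forecaster judged the height of the barrier from that activated alkyne.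

The path can now be followed from the reactant end. Energies are given in electronic energy at B3LYP-D3(BJ)/def2-SVP in the gas phase and a barrier is counted from the complex of the two partners, unless something else is named. By bond order is meant the Wiberg bond order in the IAO basis. The atoms to watch are C9, C1 and C2: the point at 1% of the stretch of the path in which the bonds change has an electronic energy at B3LYP-D3(BJ)/def2-SVP in the gas phase of 1.8 kcal/mol above the complex of the two partners, with 2.52 Å for C9-C1 (bond order 0.09), 2.79 Å for C9-C2 (0.07).

Where does the transition state lie? The transition state lies at 26% of the stretch of the path in which the bonds change. The blind forecast that the transition state would be early holds: early or late is judged here by the bond orders: on average the two forming bonds have come 26% of their way at the transition state (early under 40%, late over 60%), which makes it early; the place on the way, in per cent of the stretch, is a second measure. How high is the barrier at that point? The calculation gives a barrier that comes to 8.7 kcal/mol above the complex of the two partners, in electronic energy at ωB97M-V/def2-TZVP//B3LYP-D3(BJ)/def2-SVP in the gas phase, beside a barrier that comes to 4.2 kcal/mol above the complex of the two partners, in electronic energy at B3LYP-D3(BJ)/def2-SVP in the gas phase. The blind forecast of 11.0 kcal/mol for the barrier in electronic energy above the complex of the two partners at B3LYP-D3(BJ)/def2-SVP in the gas phase came out 6.8 kcal/mol too high.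

As for the form of the path, the blind forecast that the path would run in one stage does not hold: the path runs in two stages through a single transition state, with no minimum between them. Do C9-C1 and C9-C2 change together or one after the other? The forecast that C9-C1 would change before C9-C2 along the path holds: along the path C9-C1 changes before C9-C2. C9-C1 is half changed at 36% of the stretch of the path in which the bonds change, and C9-C2 is half changed at 62% of that stretch.

The same two bonds, C9-C1 and C9-C2, are the ones to read again on the far side of the transition state: the point at 75% of the stretch of the path in which the bonds change has an electronic energy at B3LYP-D3(BJ)/def2-SVP in the gas phase of 8.7 kcal/mol below the complex of the two partners, with 1.44 Å for C9-C1 (bond order 1.02), 1.97 Å for C9-C2 (0.60). From the point at 75% of that stretch the energy has 43.7 kcal/mol yet to fall to the minimum at the product end of the path. The step carries a -52.4 kcal/mol reaction energy between the minima at the two ends of the path, in electronic energy at B3LYP-D3(BJ)/def2-SVP in the gas phase.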